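`C[N:3]=[N+:2]=[N-:5].c1cc(C[C:9]#[CH:1])co1>>C[n:3]1[n:2][n:5][cH:1][c:9]1Cc1ccoc1`

`C=CC[N:3]=[N+:2]=[N-:5].c1cc(C[C:9]#[CH:1])co1>>C=CC[n:3]1[n:2][n:5][cH:1][c:9]1Cc1ccoc1`

The pair shown is made of two reactions of a single class: from left to right as drawn, a 1,3-dipolar cycloaddition of an azide to an alkyne each time.

One group is all that separates the two: the methyl member carries a methyl group on N3 of the azide, and the allyl member carries an allyl group on that same atom. On the left-hand side of each reaction stand two separate molecules. One is the azide, a chain of three nitrogens, N3, N2 and N5, with a formal positive charge on N2 and a formal negative charge on N5. The other is the same in both members: an alkyne whose end carbon C1 bears a hydrogen and whose inner carbon C9 bears a methylene link to a furan ring. On the right-hand side stands one molecule, with a five-membered ring of N3, N2, N5, C1 and C9. It has two bonds that the left-hand side lacks: N3-C9 and N5-C1. No connection between atoms is gone as drawn: N3-N2, N2-N5 and C9-C1 are now bonds of the ring, and the formal charges are gone. The changed group sits directly on N3, an atom whose bonds change, on both sides of the arrow. In the allyl member it joins N3 through its methylene carbon, and its carbon-carbon double bond begins on the second carbon out from N3.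

Lower means more negative or less positive, and a lower member is named only where the two differ by more than 1.0 kcal/mol; structures are not part of the comparison: reactants and products are the gas-phase ones in both media; right-hand side less left-hand side, taken between the separate, relaxed molecules of the two sides: that is either member's reaction energy; the four reaction energies are electronic energies, computed at B3LYP-D3(BJ)/def2-SVP.

The methyl member has a reaction energy of -76.7 kcal/mol in the gas phase, the allyl member one of -78.1 kcal/mol; the difference comes to 1.4 kcal/mol, and the lower value belongs to the allyl member.

For the reaction energy in a conductor-like polarizable continuum model of toluene the calculation returns -77.7 kcal/mol for the methyl member and -78.7 kcal/mol for the allyl member; the two differ by 1.0 kcal/mol: too close to call.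

The difference, the allyl member's reaction energy less the methyl member's, is itself a reaction energy: that of a formal exchange, the allyl member's reaction run forwards and the methyl member's run backwards.

As the medium changes, the methyl member's reaction energy shifts by -1.0 kcal/mol, the allyl member's by -0.6 kcal/mol; the difference was -1.4 kcal/mol and becomes -1.0 kcal/mol: a change of 0.4 kcal/mol.

For this class the count runs over 420 pairs, which draw on 327 reactions: 0.2 kcal/mol is the median size of a difference's change, 0.6 kcal/mol that of a reaction energy's shift; in eight pairs out of ten the change is 0.6 kcal/mol or less; for the 264 pairs that can be ranked in the gas phase, the ranking in the conductor-like model of toluene is the same in 237, reversed in none and too close to call in 27; that count includes this pair.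

Given a further pair from this class, estimate the difference in the conductor-like model of toluene by the one in the gas phase; eight times out of ten the two lie within 0.6 kcal/mol; the ranking is kept in 237 of 264 ranked pairs; for a single reaction energy the median shift is 0.6 kcal/mol, two times the difference's 0.2 kcal/mol or more; the counts compare one setting with the other and give no verdict on the continuum model.

For this pair the rule is off by 0.4 kcal/mol, a miss within the 0.6 kcal/mol that covers eight pairs in ten; the ranking that can be given in the gas phase, with the allyl member lower, is too close to call in the conductor-like model of toluene.

How often such an estimate holds was counted on some computed cases of the class; for further cases it may hold less often.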